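Start with what the forecaster could see: the two structures, the bonds that change, the level, the medium and the questions asked. What could it not see? Any number from the calculation. You get the same view now, so here is the step as drawn: `CC[C:9]([CH:5]=[CH2:2])=[CH2:6].C[C:7](C)=[CH:1][N+](=O)[O-]>>CC[C:9]1=[CH:5][CH2:2][C@H:1]([N+](=O)[O-])[C:7](C)(C)[CH2:6]1`. As drawn, from left to right, this step is a Diels-Alder reaction. Partner A is `[CH2:2]=[CH:5][C:9](=[CH2:6])CC`, which bears C2, C5, C6 and C9, and partner B is `C[C:7](C)=[CH:1][N+](=O)[O-]`, which bears C1 and C7.

Read the drawing with me. In partner A the carbons run C2, C5, C9, C6, with double bonds at C2-C5 and C9-C6 and the ethyl group on C9. In partner B the double bond joins C1, which carries a hydrogen and the nitro group, to C7, which carries two methyl groups. C2-C1 and C6-C7 form, C5-C9 rises to a double bond, and C2-C5, C9-C6 and C1-C7 drop to single bonds. A six-membered ring closes.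

What would you make of that from the drawing alone? The forecaster reasoned that C7 would become a quaternary centre, and it concluded that C6 would have a hard approach. C6-C7 should then stay stretched at the transition state. With only a hydrogen and the nitro group on C1, C2 should reach C1 more freely and form the shorter bond. The forecaster argued that the same two methyl groups would raise the barrier. The forecaster pictured one bond substantially formed and the other still long, and it concluded that the transition state would be central.

Now to the computed structure. The saddle point has a single imaginary frequency of 443i cm-1. The path has a single stage. The reacting atoms form a ring of six atoms at the transition state, and the shape is exo.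

Look at the bond to C1. The optimised structure has a C2-C1 distance of 2.39 Å at the transition state. The forecast of 2.20 Å for C2-C1 was 0.19 Å too short. And the bond to C7? Here the geometry shows a C6-C7 distance of 2.15 Å. The forecast of 2.50 Å for C6-C7 was 0.35 Å too long. C6-C7 at the transition state, 2.15 Å, is shorter than C2-C1, 2.39 Å. The finished ring then has a C2-C1 distance of 1.53 Å at the product end of the path and a C6-C7 distance of 1.54 Å.

How far have the bonds come? The yardstick is this: by bond order is meant the Wiberg bond order in the IAO basis, by charge the IAO charge, at B3LYP-D3(BJ)/def2-SVP. The two forming bonds show a C2-C1 bond order of 0.28 at the transition state and a C6-C7 bond order of 0.40. Inside partner A you find a C5-C9 bond order of 1.31, a C2-C5 bond order of 1.58 and a C9-C6 bond order of 1.45. Partner B has a C1-C7 bond order of 1.38. C2-C1 has made 28% of its change in bond order, and C6-C7 has made 41% of its change in bond order. On average the two forming bonds stand at 34% of their change in bond order. The calculation also reports a synchronicity of 0.82 at the transition state. The blind forecast that the transition state would be central does not hold: this is an early transition state.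

What does it cost to reach this geometry, and what comes back? Energies enter here: energies are given in electronic energy at ωB97M-V/def2-TZVP//B3LYP-D3(BJ)/def2-SVP in the gas phase and a barrier is counted from the separated molecules, unless something else is named. The 18.1 kcal/mol of electronic energy to distort partner A, the 16.8 kcal/mol of electronic energy to distort partner B and the electronic interaction energy of -21.6 kcal/mol between them add up to the barrier of 13.3 kcal/mol in electronic energy above the separated molecules at B3LYP-D3(BJ)/def2-SVP in the gas phase. Now look at the two ends of the step, where the calculation has a reaction energy of -49.0 kcal/mol in electronic energy between the separate, relaxed molecules of the two sides at ωB97M-V/def2-TZVP//B3LYP-D3(BJ)/def2-SVP in the gas phase. And the climb itself? It comes out as a barrier of 20.1 kcal/mol in electronic energy above the separated molecules at ωB97M-V/def2-TZVP//B3LYP-D3(BJ)/def2-SVP in the gas phase. The blind forecast of 22.0 kcal/mol for the barrier in electronic energy above the separated molecules at ωB97M-V/def2-TZVP//B3LYP-D3(BJ)/def2-SVP in the gas phase was 1.9 kcal/mol too high, which counts as a hit.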